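Start with what the forecaster could see, and what not. It had the two drawn structures, the list of bonds that change, the method and the medium. It had no number from the calculation. You are in the same position for the next few minutes, so look at the structures with me.

The reactant is `C/[CH:9]=[C:4](/[CH:3]=O)[NH2:8]`. C4 carries the amino nitrogen N8 and the formyl carbon C3, and it is joined by a double bond to C9, which carries a methyl group. The product is `C[CH:9]([CH:3]=O)[C-:4]=[NH2+:8]`. What has happened? The formyl group has moved to the neighbouring carbon: C3-C9 forms and C4-C3 breaks. In the drawing C4 is left with a formal negative charge and N8 takes a formal positive one. Three atoms take part, C3, C4 and C9, so the reacting atoms close a ring of three at the saddle point.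

How did the forecast run? The forecaster pictured a bridged arrangement in which C3 would be partly bonded to both carbons at once. It reasoned that the product should lie above the reactant in energy, since a conjugated neutral molecule is exchanged for a species with separated charges. It expected the barrier to stand above the product in turn, because charge would have to separate with no solvent to help. The forecaster held that a formyl group should migrate more readily than an alkyl group would, and that the climb should be high all the same. From the energy cost of the reaction the forecaster inferred that the transition state would be late. The new bond was therefore expected to be close to its final length, and the breaking bond was expected to be stretched much further. To the forecaster, C3 should already sit closer to C9 than to C4.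

Now the geometry. The calculation gives 1.72 Å for C3-C9 and 1.78 Å for C4-C3 at the transition state. For scale, the breaking bond starts from a C4-C3 distance of 1.49 Å at the reactant end of the path, and the new bond ends as a C3-C9 distance of 1.52 Å at the product end of the path.

How far along are the two bonds? A word on terms: by bond order is meant the Wiberg bond order in the IAO basis, by charge the IAO charge, at B3LYP-D3(BJ)/def2-SVP. According to the calculation, C3-C9 stands at 64% of its change in bond order at the transition state, while C4-C3 stands at 48% of its change in bond order. The calculation also says that on average the two forming and breaking bonds stand at 56% of their change in bond order, and that the path runs in one stage.

What about the height? You need the convention here: energies are given in electronic energy at ωB97M-V/def2-TZVP//B3LYP-D3(BJ)/def2-SVP in the gas phase, unless something else is named, and a barrier is counted from the minimum at the reactant end of the path. The calculation finds a barrier of 55.1 kcal/mol in electronic energy above the minimum at the reactant end of the path at ωB97M-V/def2-TZVP//B3LYP-D3(BJ)/def2-SVP in the gas phase. The other side of the hill is fixed by a reaction energy of 32.9 kcal/mol in electronic energy between the minima at the two ends of the path at ωB97M-V/def2-TZVP//B3LYP-D3(BJ)/def2-SVP in the gas phase.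

Let us go through the guesses item by item. On the barrier, the blind forecast of 55.0 kcal/mol for the barrier in electronic energy above the minimum at the reactant end of the path at ωB97M-V/def2-TZVP//B3LYP-D3(BJ)/def2-SVP in the gas phase came out 0.1 kcal/mol too low, which counts as a hit. On the forming bond, the blind forecast of 1.85 Å for C3-C9 at the transition state came out 0.13 Å too long, which counts as a hit. On the breaking bond, the forecast of 2.05 Å for C4-C3 came out 0.27 Å too long. On the place of the saddle point along the path, the blind forecast that the transition state would be late does not hold: the transition state is central.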